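Student: If I quote a barrier for this cycloaddition, how far does the number depend on the level that I name beside it?

Tutor: Let us look at the molecules before we look at any energy. One reactant is `C[C:4]#[N+:6][O-:2]`. Its carbon C4 bears a methyl group and is drawn with a triple bond to N6, which carries a formal positive charge; O2, at the end of the chain, carries the formal negative charge. The other reactant is `O=C/[CH:1]=[CH:5]/c1ccco1`. Here C1 and C5 are joined by a double bond. C1 has the aldehyde group as its neighbour, and C5 is attached to a furan ring.

Now compare this with the product, `C[C:4]1=[N:6][O:2][C@H:5](c2ccco2)[C@H:1]1C=O`. Two bonds form: C4-C1 is a new bond between carbon atoms, and O2-C5 is a new bond from oxygen to the carbon next to the furan ring. The bond C1-C5 drops to a single bond. The bond C4-N6, drawn triple at the start, is drawn double in the product. At the saddle point the reacting atoms form a ring of five atoms, and the carbonyl group of the aldehyde lies s-trans to the reacting double bond C1-C5.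

What is still open? How high is the saddle point above the two reactants? What does each level give for it, and how does each value stand against that of the level at which the structures were optimised? For an answer we need a convention: the level is B3LYP-D3(BJ)/def2-SVP in the gas phase and the energies are given in electronic energy, unless something else is named; a barrier is counted from the separated molecules.

With the structures optimised in this way, the cycloaddition has a barrier of 6.3 kcal/mol in electronic energy above the separated molecules at B3LYP-D3(BJ)/def2-SVP in the gas phase. For the product side, the same treatment yields a reaction energy in electronic energy between the separate, relaxed molecules of the two sides at B3LYP-D3(BJ)/def2-SVP in the gas phase that comes to -30.4 kcal/mol.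

The other levels are single points on these optimised structures, saddle point and minima alike. I take them by name, one after another. The next one assigns to the step a barrier of 11.5 kcal/mol in electronic energy above the separated molecules at M06-2X/6-311+G(d,p)//B3LYP-D3(BJ)/def2-SVP in the gas phase. Set against the starting value, in electronic energy in the gas phase, the change from B3LYP-D3(BJ)/def2-SVP to M06-2X/6-311+G(d,p)//B3LYP-D3(BJ)/def2-SVP raises the barrier, counted from the separated molecules, by 5.2 kcal/mol. Its product side comes with a reaction energy in electronic energy between the separate, relaxed molecules of the two sides at M06-2X/6-311+G(d,p)//B3LYP-D3(BJ)/def2-SVP in the gas phase that comes to -37.2 kcal/mol.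

The following level on our way has a barrier of 13.9 kcal/mol in electronic energy above the separated molecules at M06-2X/def2-TZVP//B3LYP-D3(BJ)/def2-SVP in the gas phase. Here in electronic energy in the gas phase, the change from B3LYP-D3(BJ)/def2-SVP to M06-2X/def2-TZVP//B3LYP-D3(BJ)/def2-SVP raises the barrier, counted from the separated molecules, by 7.7 kcal/mol. Alongside stands a reaction energy in electronic energy between the separate, relaxed molecules of the two sides at M06-2X/def2-TZVP//B3LYP-D3(BJ)/def2-SVP in the gas phase that comes to -34.2 kcal/mol.

One level remains, and for it the computed result is a barrier of 11.2 kcal/mol in electronic energy above the separated molecules at ωB97X-D/6-311+G(d,p)//B3LYP-D3(BJ)/def2-SVP in the gas phase. It goes with a reaction energy in electronic energy between the separate, relaxed molecules of the two sides at ωB97X-D/6-311+G(d,p)//B3LYP-D3(BJ)/def2-SVP in the gas phase that comes to -36.0 kcal/mol. As for the difference you asked about, in electronic energy in the gas phase, the change from B3LYP-D3(BJ)/def2-SVP to ωB97X-D/6-311+G(d,p)//B3LYP-D3(BJ)/def2-SVP raises the barrier, counted from the separated molecules, by 4.9 kcal/mol.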